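`[H]/[N:5]=[N:8]/[C:3](=O)[NH:7]N`

Two bonds define this rearrangement: N7-N5 forms and N7-C3 breaks. In the reactant N7 is the amide nitrogen on the carbonyl carbon C3, which also carries N8, and N8 is doubly bonded to N5. In the product N7 sits on N5, and C3 belongs to an isocyanate group. At the transition state the reacting atoms N7, C3, N8 and N5 form a ring of four atoms.

The amino member is `[H]/[N:5]=[N:8]/[C:3](=O)[NH:7]N>>N[NH:7][NH:5][N:8]=[C:3]=O`, the hydrogen member `[H]/[N:5]=[N:8]/[C:3](=O)[NH2:7]>>O=[C:3]=[N:8][NH:5][NH2:7]`. The single change is the group on N7, an amino group in place of a hydrogen. It sits directly on the atom that gains one bond and gives up another. What does this change do to the barrier? What does it do to the charges in the four-membered ring, and to how evenly the bonds change?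

On conventions, energies are given in electronic energy at B3LYP-D3/TZVP in the gas phase, unless something else is named, and a barrier is counted from the reactant as the data set optimised it on its own. The energies are the RGD1 data set's own, at B3LYP-D3/TZVP; the set assigned each saddle point to its reaction with a trained classifier and reports no path followed from any of them at a DFT level; bond orders and charges are ours, at B3LYP-D3(BJ)/def2-SVP on the data set's geometries. For the pair, the calculation finds that from the hydrogen member to the amino member the barrier in electronic energy at B3LYP-D3/TZVP in the gas phase (above the reactant as the data set optimised it on its own) goes down by 8.9 kcal/mol, from 69.4 kcal/mol to 60.5 kcal/mol.

The two saddle points can now be set side by side, and for this by bond order is meant the Wiberg bond order in the IAO basis, by charge the IAO charge, at B3LYP-D3(BJ)/def2-SVP on the data set's geometries. The substituted atom N7 takes part in both N7-N5 and N7-C3. How far have these two bonds come? In the computed bond orders, the mean share of their change in bond order that the two forming and breaking bonds have made at the transition state of the hydrogen member, 49%, and that at the transition state of the amino member, 52%, are about the same, and the transition state is central in both members. On how evenly the bonds change, the synchronicity at the transition state of the amino member, 0.87, is larger than that at the transition state of the hydrogen member, 0.75.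

The charges come next, with N7 itself as the atom that bears the varied group: the charge on N7 at the transition state of the amino member, -0.13 e, is more positive than that at the transition state of the hydrogen member, -0.37 e. For C3, the atom that N7 leaves, the charge on C3 at the transition state of the hydrogen member, 0.46 e, is more positive than that at the transition state of the amino member, 0.43 e. For N5, the atom that receives N7, the charge on N5 at the transition state of the amino member, -0.21 e, is more negative than that at the transition state of the hydrogen member, -0.13 e.

As for the product side of the step, the reaction energy in electronic energy at B3LYP-D3/TZVP in the gas phase (between the molecules of the two sides, each as the data set optimised it on its own) for the amino member, 19.1 kcal/mol, is lower than that for the hydrogen member, 27.3 kcal/mol.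

Which charge at the transition state goes with the barrier in these two members?

In this pair the lower barrier in electronic energy at B3LYP-D3/TZVP in the gas phase goes with the more negative charge on N5 at the transition state.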